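As drawn in `C[C:1]1=[C:2](c2cccc(C(F)(F)F)c2)[CH2:5][C:4](=O)[O:7][CH2:8]1`, C1 carries a methyl group and C2 a phenyl ring with a trifluoromethyl group meta to its point of attachment. These two substituted atoms are the carbons of the ring's double bond, and each has a methylene neighbour inside the ring: C8 on the side of C1, and C5 on the side of C2. C8 is bonded to the ring oxygen O7, and C5 is bonded to the carbonyl carbon C4. O7 and C4 are directly bonded, and with the carbonyl oxygen they make up the ring's ester group. Counted around, the ring has six atoms, five carbons and one oxygen. C5 and C8 bear hydrogens alone.

The reaction takes this ring apart at two places: C5-C4 breaks, and C8-O7 breaks. C4 leaves with both of its oxygens as O7-C4 rises to a double bond, and this fragment is carbon dioxide, `O=[C:4]=[O:7]`. The ring oxygen O7 becomes one of its two oxygens, and the carbonyl oxygen becomes the other. In the chain of four carbons that remains, C5-C2 rises to a double bond, C1-C8 rises to a double bond, and C2-C1 drops to a single bond. Of the five ring carbons, four end up in the diene and one in carbon dioxide.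

The organic product is the diene `[CH2:8]=[C:1](C)[C:2](=[CH2:5])c1cccc(C(F)(F)F)c1`, with C8 and C5 as its two methylene ends. The methyl group stays on C1 and the aryl ring, its trifluoromethyl group still in place, stays on C2, so the two substituents stand on the neighbouring inner carbons of the diene. The ring is gone, and the atoms of the methyl group and of the aryl ring keep their bonds.

For this reaction's class there is a card, counted over 38 reactions that we computed ourselves; as drawn, each is a retro-hetero-Diels-Alder loss of carbon dioxide from a 3,6-dihydro-2-pyranone to a diene, and each has a path that joins its two ends; all of them start from a 3,6-dihydro-2-pyranone with groups at positions 4 and 5, and have an aryl or hetaryl group as their varied group. Energies are electronic energies at ωB97M-V/def2-TZVP//B3LYP-D3(BJ)/def2-SVP in the gas phase; a barrier counts from the minimum at the reactant end of the path. The card's barriers have a median of 44.5 kcal/mol; eight of ten lie between 43.0 kcal/mol and 48.5 kcal/mol. As an estimate for a member left out, the median of the others has a mean absolute error of 1.7 kcal/mol; for 71% of the members it lies within two kcal/mol. Left out in its turn, this reaction is given 44.6 kcal/mol. The barrier from the calculation itself is 44.2 kcal/mol. This barrier lies inside the span in which eight of ten of the card's barriers lie. The estimate came out 0.4 kcal/mol too high, a miss smaller than the card's mean error of 1.7 kcal/mol. At the saddle point, for C5-C4 the card's middle eight tenths run from 1.70 Å to 1.78 Å, the card's estimate is 1.75 Å, the calculated length 1.72 Å; for C8-O7 the card's middle eight tenths run from 2.17 Å to 2.25 Å, the card's estimate is 2.22 Å, the calculated length 2.25 Å. As judged by how far its bonds have changed, the saddle point is central.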